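How high is the barrier to turning the bromine-bearing ring about its bond to the imidazole in this amide?

The drawing is `c1cc(NC(=O)[CH2:7][n:9]2c(n[c:10](C[CH2:2]CCC)[c:5]2-[c:4]2[c:3]([Br:6])ccc[cH:1]2)N)ccc1C`, and the moving part is the bond C5-C4, which joins a five-membered ring to a six-membered ring. What happens here is the passage of two linked aromatic rings through a common plane. Start and end carry one and the same drawing, with every bond kept. The origin of geometries and energies is a neural network potential, OrbMol v2. C5 lies between N9 and C10 in the five-membered ring, which also holds a second nitrogen and a carbon bearing an amino group. The arm on N9 runs through a carbonyl to an amide nitrogen and a methyl-bearing benzene ring, and the chain on C10 is a straight run of carbons. Next to the axis, C3 bears a bromine, C1 bears a hydrogen, C10 bears a methylene carbon and N9 bears a methylene carbon. The label H7 sits on the methylene of N9, H2 on the second carbon of the chain at C10, and H1 on C1. At the transition state C10 faces C1 and N9 faces C3.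

The forecaster began from the groups flanking the axis, the bromine and the methylenes on N9 and C10, and judged that the rings rested close to perpendicular, tipped a little away from it by the uneven flanks. In the flat form it took the contact of bromine with the N9 methylene to dominate the energy, with the hydrogen on C1 passing the chain methylene adding only a minor share. It reasoned that the five-membered ring splayed its outer bonds and gave more room than a six-membered ring, which lowered the barrier well below that of a comparable biphenyl. The N9 methylene, it supposed, could turn its hydrogens to straddle bromine and swing the amide arm aside, while bonds bent, the central bond stretched and both rings puckered. Conjugation regained in the flat form seemed to return little, and the lost contact between the amide arm and the phenyl face seemed to cost somewhat more. It settled on a substantial barrier, of the kind found on a slowly interconverting axis.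

The calculation then put figures on these reasons. The scale is gas-phase electronic energy, from the starting minimum, unless said otherwise. The computation yields a barrier of 23.7 kcal/mol in electronic energy and a free energy barrier of 25.4 kcal/mol at 298 K (Grimme's treatment of low modes). The path started from a single initial conformer. The forecast of 22.0 kcal/mol for the barrier in electronic energy proved 1.7 kcal/mol too low. The potential aims to copy ωB97M-V with def2-TZVPD. The end lies at 0.5 kcal/mol in electronic energy against the start, which counts as level. In free energy at 298 K the end lies at 0.3 kcal/mol against the start.

The course of the motion can be traced through the ring planes. The angle between the two ring planes moves from about 80° through 16° at the saddle point to about 70°. For the twist at the start the guess, 80°, equals what was computed. At the transition state the dihedral angle C10-C5-C4-C3 comes to 172°. The passage can then be followed atom by atom along each flank. Where C10 passes C1, the nearest approach is H2···H1 at 1.94 Å. Where N9 passes C3, H7···Br6 closes to 2.55 Å in the transition state. The bond at the axis and the angle beside it complete the account. In the first minimum C5-C4 is 1.47 Å, at the saddle point 1.49 Å, in the second minimum 1.47 Å. In the first minimum the angle C10-C5-C4 is 131°, at the transition state 126°, in the second minimum 132°. A second flat form, C10 beside C3, was left out.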